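`O[C:1](O)=[O:7].C[C:5](C)=[NH:3]`

What stays the same in both reactions is the imine `C[C:5](C)=[NH:3]` and the set of four reacting atoms. In each case the imine meets a carbonyl compound, and the product is a ring of four atoms. N3-C1 forms, C5-O7 forms, and between the drawn reactants and the drawn product C1-O7 drops to a single bond, as does C5-N3. The hydroxy member is written `O[C:1](O)=[O:7].C[C:5](C)=[NH:3]>>C[C:5]1(C)[O:7][C:1](O)(O)[NH:3]1` and the amino member `N[C:1](O)=[O:7].C[C:5](C)=[NH:3]>>C[C:5]1(C)[O:7][C:1](N)(O)[NH:3]1`.

The one change is the group on C1. In `[O:7]=[C:1](O)O` C1 carries two hydroxy groups; in `N[C:1](=[O:7])O` one of them is replaced by an amino group. The varied group thus sits directly on an atom that acquires a new bond, and next to O7. What does this exchange do to the barrier? Which of the two new bonds responds to it at the saddle point, and how is the charge spread over the four atoms?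

On the conventions, the level is B3LYP-D3/TZVP in the gas phase and the energies are given in electronic energy, unless something else is named; a barrier is counted from the separate reactants, each as the data set optimised it on its own. The energies are the RGD1 data set's own, at B3LYP-D3/TZVP; the set assigned each saddle point to its reaction with a trained classifier and reports no path followed from any of them at a DFT level; bond orders and charges are ours, at B3LYP-D3(BJ)/def2-SVP on the data set's geometries. For the pair, the calculation finds that from the amino member to the hydroxy member the barrier in electronic energy at B3LYP-D3/TZVP in the gas phase (above the separate reactants, each as the data set optimised it on its own) goes down by 8.7 kcal/mol, from 44.1 kcal/mol to 35.4 kcal/mol.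

The two transition states are now set side by side; by bond order is meant the Wiberg bond order in the IAO basis, by charge the IAO charge, at B3LYP-D3(BJ)/def2-SVP on the data set's geometries. The varied group stands on C1. The bond to ask about at once is N3-C1: the share of its change in bond order that N3-C1 has made at the transition state of the amino member, 44%, is smaller than that at the transition state of the hydroxy member, 75%. The other new bond involves O7, the neighbour of C1, and here the share of its change in bond order that C5-O7 has made at the transition state of the amino member, 46%, is larger than that at the transition state of the hydroxy member, 30%. Within each member the two new bonds can be weighed against one another. In the hydroxy case, at the transition state of the hydroxy member, C5-O7 is less advanced than N3-C1. In the amino case, C5-O7 and N3-C1 are about equally far along at the transition state of the amino member. As to position, the transition state is central in both members.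

The charges on the reacting atoms come next, beginning with the substituted carbon: the charge on C1 at the transition state of the hydroxy member, 0.66 e, is more positive than that at the transition state of the amino member, 0.62 e. On its oxygen neighbour, the charge on O7 at the transition state of the amino member, -0.59 e, is more positive than that at the transition state of the hydroxy member, -0.67 e. For the imine nitrogen, computed on the same footing, the charge on N3 at the transition state of the amino member, -0.60 e, is more negative than that at the transition state of the hydroxy member, -0.39 e. The remaining ring atom appears as C5 with a charge of 0.37 e at the transition state of the hydroxy member and as C5 with a charge of 0.35 e at the transition state of the amino member.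

For the two product sides, the reaction energy in electronic energy at B3LYP-D3/TZVP in the gas phase (between the molecules of the two sides, each as the data set optimised it on its own) for the amino member, 14.0 kcal/mol, is higher than that for the hydroxy member, 4.2 kcal/mol.

Which feature of the transition state goes with the barrier in this pair?

In this pair the lower barrier in electronic energy at B3LYP-D3/TZVP in the gas phase goes with the smaller share of its change in bond order that C5-O7 has made at the transition state.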